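The bonds that have to be broken and made are named by the atom labels of the reaction as drawn: `O=[C:6]1[CH2:4][C@:5](c2ccc(Br)cc2)(C(F)(F)F)[O:2]1>>O=[C:6]=[O:2].FC(F)(F)[C:5](c1ccc(Br)cc1)=[CH2:4]`. The step drawn here, read from left to right, is a loss of carbon dioxide from a beta-lactone ([2+2] cycloreversion to an alkene). The ring of the reactant `O=[C:6]1[CH2:4][C@:5](c2ccc(Br)cc2)(C(F)(F)F)[O:2]1` holds four atoms, O2, C6, C4 and C5, joined in that order and closed by the bond from C5 back to O2. C6 is a carbonyl carbon: it carries an oxygen outside the ring by a double bond, and its two ring bonds run to O2 and C4, making O2 the ester oxygen of the lactone. C4 is a methylene carbon with two hydrogens and no other substituent. C5 bears no hydrogen: beyond O2 and C4 it holds a para-bromophenyl group and a trifluoromethyl group, and these four different neighbours make it a stereocentre, drawn with one fixed configuration. Two ring bonds break, C4-C6 and C5-O2, and these two share no atom. The other two ring bonds, C4-C5 and O2-C6, each rise to a double bond. No bond forms between atoms that were apart in the reactant. The bromine, the fluorines and the two hydrogens on C4 take part in none of the drawn bond changes. The products are carbon dioxide `O=[C:6]=[O:2]`, in which C6 now carries two double bonds to oxygen, and the alkene `[CH2:4]=[C:5](c1ccc(Br)cc1)C(F)(F)F`, whose new double bond links the methylene end C4 to C5, which keeps its two substituents and is a stereocentre no longer. Both barriers count from the reactant at its lowest located minimum, at B3LYP-D3(BJ)/def2-SVP, with geometries and harmonic frequencies of that level, as an ideal gas at 298.15 K and 1 atm; in this class one molecule passes through the saddle point. From electronic to Gibbs free energy a barrier adds three changes: zero-point energy, thermal enthalpy, and entropy times minus the temperature. The barrier goes from 38.0 kcal/mol in electronic energy to 35.3 kcal/mol in free energy: by -2.7 kcal/mol. By itself the entropy term is -0.8 kcal/mol: on one molecule's way to the saddle point, translation and nearly all rotation stay as they were. 170 reactions counted for the class: a median correction of -2.9 kcal/mol, four in five between -3.4 kcal/mol and -2.3 kcal/mol; here it lies inside that range. Among these reactions a correction of -2.9 kcal/mol brought the electronic barrier to the one in free energy, within a margin of 0.6 kcal/mol, in at least four cases in five. Here: 35.1 kcal/mol with the median correction, 35.3 kcal/mol by the calculation: 0.2 kcal/mol apart, inside the margin. B3LYP-D3(BJ)/def2-SVP puts this step's electronic barrier too low: on the same geometries ωB97M-V/def2-TZVP gives 45.4 kcal/mol.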